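`[H]/N=C(/C)[CH:8]([CH3:7])[CH:9](O)/[CH:1]=[N:2]/[H]`

Before any number is trusted, the ring in which the bonds change has to be traced. At the saddle point the reacting atoms form a ring of six: N2, C1, C9, C8, C7 and H7. The whole step reads `[H]/N=C(/C)[CH:8]([CH3:7])[CH:9](O)/[CH:1]=[N:2]/[H]>>[H]/N=C(/C)[CH:8]=[CH2:7].O/[CH:9]=[CH:1]/[NH2:2]`.

What can be read from the drawn structures alone? The reactant `[H]/N=C(/C)[CH:8]([CH3:7])[CH:9](O)/[CH:1]=[N:2]/[H]` carries a methyl group, C7 with H7, on C8. Its neighbour C9 bears the hydroxyl group and is joined to C1, the carbon of an imine whose nitrogen is N2. Going round the ring, N2-H7 forms while C7-H7 breaks, and C8-C9 breaks, so the molecule comes apart into two fragments. C8-C7 rises to a double bond, C9-C1 rises to a double bond, and N2-C1 drops to a single bond. One product is `[H]/N=C(/C)[CH:8]=[CH2:7]`, which keeps the untouched methyl imine; the other is `O/[CH:9]=[CH:1]/[NH2:2]`, with the amino group on C1 and the hydroxyl group on C9.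

What has to be fixed before an energy means anything? The saddle point and the minima on both sides of it were optimised at B3LYP-D3(BJ)/def2-SVP in the gas phase; every other level is a single point on those structures. As for the convention, barriers are counted from the minimum at the reactant end of the path; unless something else is named they are given in electronic energy, in the gas phase, at B3LYP-D3(BJ)/def2-SVP.

How high is the barrier at the geometry's own level? The search there ends with a barrier in electronic energy above the minimum at the reactant end of the path at B3LYP-D3(BJ)/def2-SVP in the gas phase that comes to 43.1 kcal/mol. What does the neighbouring level with the same basis set say? It yields a barrier in electronic energy above the minimum at the reactant end of the path at B3LYP/def2-SVP//B3LYP-D3(BJ)/def2-SVP in the gas phase that comes to 44.1 kcal/mol. And the two levels with the other basis set? One of them returns a barrier in electronic energy above the minimum at the reactant end of the path at M06-2X/def2-TZVP//B3LYP-D3(BJ)/def2-SVP in the gas phase that comes to 50.5 kcal/mol. For the remaining one the calculation finds a barrier in electronic energy above the minimum at the reactant end of the path at ωB97M-V/def2-TZVP//B3LYP-D3(BJ)/def2-SVP in the gas phase that comes to 53.1 kcal/mol.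

A sceptic then asks where the two fragments lie relative to the reactant, level by level. The geometry's own level has a 13.7 kcal/mol reaction energy in electronic energy between the minima at the two ends of the path at B3LYP-D3(BJ)/def2-SVP in the gas phase. Its neighbour has a 9.8 kcal/mol reaction energy in electronic energy between the minima at the two ends of the path at B3LYP/def2-SVP//B3LYP-D3(BJ)/def2-SVP in the gas phase. Next comes a 17.7 kcal/mol reaction energy in electronic energy between the minima at the two ends of the path at M06-2X/def2-TZVP//B3LYP-D3(BJ)/def2-SVP in the gas phase. The list closes with an 18.7 kcal/mol reaction energy in electronic energy between the minima at the two ends of the path at ωB97M-V/def2-TZVP//B3LYP-D3(BJ)/def2-SVP in the gas phase.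

Which way, and by how much, does the barrier differ from that of the geometry's own level? Taking the levels in the same order, in electronic energy in the gas phase, the change from B3LYP-D3(BJ)/def2-SVP to M06-2X/def2-TZVP//B3LYP-D3(BJ)/def2-SVP raises the barrier, counted from the minimum at the reactant end of the path, by 7.4 kcal/mol. For the other, in electronic energy in the gas phase, the change from B3LYP-D3(BJ)/def2-SVP to ωB97M-V/def2-TZVP//B3LYP-D3(BJ)/def2-SVP raises the barrier, counted from the minimum at the reactant end of the path, by 10.0 kcal/mol.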